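Bonds to make and break in `[H]/N=[CH:1]\[C:7](=[O:9])[N:8](C)CC>>[O+:9]#[C-:7].[H]/N=[CH:1]\[N:8](C)CC`: N8-C1 forms, C7-C1 and N8-C7 break, and C7-O9 rises to a triple bond. In this step, as in every member of its class, a carbon-nitrogen bond forms, a carbon-carbon bond breaks, a carbon-nitrogen bond breaks and a carbon-oxygen double bond becomes a triple bond; the members are steps that start from one molecule, all from a public data set and recomputed here. For the class it counts which bonds change and which of them share an atom, nothing else in the molecule; no member has more than 10 non-hydrogen atoms.

The starting molecule is a single open-chain amide with an imine attached at its carbonyl carbon. C1 is the imine carbon: it carries one hydrogen, a double bond to a nitrogen that bears a hydrogen of its own, and a single bond to C7. C7 is the carbonyl carbon, with O9 doubly bonded and N8 as its third neighbour. N8 is the amide nitrogen and carries a methyl and an ethyl group besides C7. C7 holds both bonds that break, and its two neighbours C1 and N8 are the pair that the new bond joins. C7 and O9 make up carbon monoxide, `[C-:7]#[O+:9]`, drawn with a formal minus on C7 and a formal plus on O9. The other product, `[H]/N=[CH:1]\[N:8](C)CC`, is an amidine: new in it is N8-C1, and C1 and N8 each bear the other in the place of C7. At the saddle point three of the four labelled atoms form a ring, with the remaining one outside it.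

One level throughout, B3LYP-D3(BJ)/def2-SVP, gas phase, geometries and harmonic frequencies included; in this class one molecule passes through the saddle point; each barrier is taken from the minimum at the reactant end of the path. The energy that vibrations keep at absolute zero, the zero-point energy, differs between starting point and saddle point: that difference is added to the electronic barrier. A correction of -3.2 kcal/mol leads from this step's barrier of 78.1 kcal/mol in electronic energy to 74.9 kcal/mol with zero-point energy. -3.0 kcal/mol is the median correction over 61 of the class's steps, and -3.6 kcal/mol to -2.3 kcal/mol holds four in five of them; the step told here lies inside that range. An estimate for a further step of the class: its electronic barrier with 3.0 kcal/mol taken off, give or take 0.7 kcal/mol; at least four counted steps in five bear that out. For this step the median correction gives 75.1 kcal/mol, the computed barrier 74.9 kcal/mol: a gap of 0.2 kcal/mol, inside the margin.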